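The structures of `[H]/[N:8]=[C:9](N)/[C:4](C)=[CH:7]\[NH:2][CH3:1]>>C[C:4](=[C:9](N)[NH2:8])[CH:7]1[NH:2][CH2:1]1` place the groups around the reacting atoms. C1 is the methyl carbon on N2, which is joined to C7, and H1 is one of the hydrogens of that methyl group. C7 is double-bonded to C4; C4 carries a methyl group and is joined to C9. C9 bears an amino group and is double-bonded to the imine nitrogen N8. Two bonds form, C7-C1 and N8-H1, and one breaks, C1-H1. C9-N8 drops to a single bond, C9-C4 rises to a double bond and C7-C4 drops to a single bond. The drawn product holds a three-membered ring of two carbons and one nitrogen.

The forecaster reasoned that the step would give up the conjugation of the chain from N2 to N8 and would be strongly uphill. Such a step should have a late transition state, one resembling the product. The forecaster mistook the C1-H1 bond, which is α to nitrogen, for an unactivated one, and judged it to be the hardest event of the step. N8 should take up the hydrogen as the natural basic site. Ring closure at C7-C1 was expected to come afterwards as a second, easier motion. The path should therefore run in two stages, hydrogen transfer first and ring closure second. The supposedly unactivated methyl group and the lost conjugation should put the barrier above those of ordinary pericyclic reactions.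

For what comes next, unless something else is named, an energy here is an electronic energy at B3LYP-D3(BJ)/def2-SVP in the gas phase, and a barrier is counted from the minimum at the reactant end of the path. Throughout, the bond orders are of Wiberg's kind, in the IAO basis. The three bonds to watch along the path are C7-C1, N8-H1 and C1-H1. The calculation finds that at 1% of the stretch of the path in which the bonds change the electronic energy at B3LYP-D3(BJ)/def2-SVP in the gas phase is 36.1 kcal/mol above the minimum at the reactant end of the path, with C7-C1 at 2.17 Å (bond order 0.04), N8-H1 at 1.82 Å (0.06), C1-H1 at 1.10 Å (0.89).

Where on the path does the transition state lie? The transition state lies at 38% of the stretch of the path in which the bonds change. For this saddle point the calculation gives a barrier in electronic energy above the minimum at the reactant end of the path at B3LYP-D3(BJ)/def2-SVP in the gas phase that comes to 76.0 kcal/mol. Beside it stands a barrier in electronic energy above the minimum at the reactant end of the path at ωB97M-V/def2-TZVP//B3LYP-D3(BJ)/def2-SVP in the gas phase that comes to 75.7 kcal/mol. On the height of the climb, the blind forecast of 52.0 kcal/mol for the barrier in electronic energy above the minimum at the reactant end of the path at B3LYP-D3(BJ)/def2-SVP in the gas phase came out 24.0 kcal/mol too low. As for the place of the saddle point, the blind forecast that the transition state would be late does not hold: judged by how far the bond changes have come, the transition state is central.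

Do C1-H1 and C7-C1 change together or one after the other? C1-H1 reaches half of its change at 28% of the stretch of the path in which the bonds change, and C7-C1 reaches half of its change at 46% of that stretch. Along the path C7-C1 lags behind N8-H1. The blind forecast that C1-H1 would change before C7-C1 along the path holds: along the path C1-H1 changes before C7-C1. Turning to the profile as a whole, the forecast that the path would run in two stages does not hold: the path has a single stage.

C7-C1, N8-H1 and C1-H1 are worth reading once more beyond the saddle point. In the computed path, at 51% of the stretch of the path in which the bonds change the electronic energy at B3LYP-D3(BJ)/def2-SVP in the gas phase is 74.0 kcal/mol above the minimum at the reactant end of the path, with C7-C1 at 1.99 Å (bond order 0.55), N8-H1 at 1.08 Å (0.75), C1-H1 at 1.77 Å (0.14). The point at 51% of that stretch is not the path's end: its energy stands 38.1 kcal/mol above the minimum at the product end of the path. The step comes with a reaction energy of 35.9 kcal/mol in electronic energy between the minima at the two ends of the path at B3LYP-D3(BJ)/def2-SVP in the gas phase.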